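How much of this reaction can be worked out from the structures alone, and how close does that come to the calculation?

Let us go slowly and begin with the forecaster. It could see the drawn structures, the bonds that change, the level, the medium and what was asked, but it could see no computed number. Here is the drawing it had in front of it: `C=C/[CH:1]=[N+:3](/C)[CH2-:2].COC[CH:9]=[CH2:7]>>C=C[C@@H:1]1[N:3](C)[CH2:2][CH2:7][C@H:9]1COC`. The step drawn here, read from left to right, is a 1,3-dipolar cycloaddition of an azomethine ylide to an alkene. To name the two molecules, partner A is `C=C/[CH:1]=[N+:3](\[CH2-:2])C`, which bears C1, C2 and N3, and partner B is `[CH2:7]=[CH:9]COC`, which bears C7 and C9.

Keep the drawing in view and read off what it shows. Two bonds form, C1-C9 and C2-C7, and they close a five-membered ring made of C1, N3, C2, C7 and C9. C1-N3 and C9-C7 drop to single bonds. C1 bears a vinyl group, C9 bears the methoxymethyl group, N3 bears a methyl group, and C2 and C7 are the unsubstituted ends.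

Now the reasoning. The forecaster reasoned that trading pi bonds for sigma bonds should make the step strongly exothermic, so the transition state should lie early. It argued that a ylide with only a methyl on nitrogen and a vinyl group on C1 should react readily even with an alkene lacking activation. The vinyl group should raise the barrier a little, and the methoxymethyl group should offer scant electronic help. From these points the forecaster inferred a figure for the barrier. Turning to the two contacts, the forecaster reasoned that C2 should carry the larger coefficient of the nucleophilic orbital. It expected the contact between the bare ends C2 and C7 to be the shorter one, and it expected C1-C9 to be notably longer since substituents on C1 and C9 should hinder that approach.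

Now to the calculation, one item at a time. From here on, unless the sentence names something else, read every energy as electronic energy at ωB97M-V/def2-TZVP on geometries from B3LYP-D3(BJ)/def2-SVP in the gas phase and every barrier as measured from the separated molecules. The path has a single stage. Over the whole step the calculation has a reaction energy of -71.1 kcal/mol between the separate, relaxed molecules of the two sides, in electronic energy at ωB97M-V/def2-TZVP//B3LYP-D3(BJ)/def2-SVP in the gas phase.

How high is the climb? Seen from the encounter of the two molecules, the calculation has a barrier that comes to 6.4 kcal/mol above the complex of the two partners, in electronic energy at ωB97M-V/def2-TZVP//B3LYP-D3(BJ)/def2-SVP in the gas phase. Seen from the other starting point, the saddle point stands at a barrier that comes to 0.3 kcal/mol above the separated molecules, in electronic energy at ωB97M-V/def2-TZVP//B3LYP-D3(BJ)/def2-SVP in the gas phase. The blind forecast of 12.0 kcal/mol for the barrier in electronic energy above the separated molecules at ωB97M-V/def2-TZVP//B3LYP-D3(BJ)/def2-SVP in the gas phase lies 11.7 kcal/mol over the calculated value.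

What does it cost to bend the two molecules into shape? The electronic distortion energy of partner A at B3LYP-D3(BJ)/def2-SVP in the gas phase, 8.5 kcal/mol, and that of partner B, 8.6 kcal/mol, are about the same. Against that distortion stands an electronic interaction energy of -20.4 kcal/mol between the two distorted partners at the transition state at B3LYP-D3(BJ)/def2-SVP in the gas phase. As for the frontier orbitals of the two partners, the gap from the HOMO of partner B to the LUMO of partner A at B3LYP-D3(BJ)/def2-SVP, 6.1 eV, is larger than the gap from the HOMO of partner A to the LUMO of partner B at B3LYP-D3(BJ)/def2-SVP, 4.3 eV.

Next comes the geometry of the saddle point. The optimised structure has C2-C7 at 2.24 Å at the transition state. The forecast of 2.15 Å for C2-C7 is 0.09 Å shorter than the calculated value and counts as a hit. Between the two substituted carbons the calculation places C1-C9 at 2.57 Å. The forecast of 2.40 Å for C1-C9 is 0.17 Å shorter than the calculated value. For scale, the finished ring has C1-C9 at 1.56 Å at the product end of the path and C2-C7 at 1.53 Å.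

That leaves the question of how far the electrons have moved at the saddle point. A word on the terms: bond orders are Wiberg bond orders in the IAO basis and charges are IAO charges, at B3LYP-D3(BJ)/def2-SVP. The two new contacts show C1-C9 with a bond order of 0.23 at the transition state and C2-C7 with a bond order of 0.36. Inside the ring atoms the calculation has C1-N3 with a bond order of 1.28, C9-C7 with a bond order of 1.58 and N3-C2 with a bond order of 1.30. Measured against the finished ring, C1-C9 has covered 22% of the way to its product bond order, and C2-C7 has covered 33% of the way to its product bond order. The two forming bonds have made 28% of their change in bond order on average. The blind forecast that the transition state would be early holds: the saddle point is early.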